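We start at the reactant end of the path, with two separate molecules on the board and every bond still as drawn on the left. Here is the step: `C[N:3]=[N+:1]=[N-:7].CS(=O)(=O)[C:9](C)=[CH2:2]>>CS(=O)(=O)[C@:9]1(C)[N:3](C)[N:1]=[N:7][CH2:2]1`. The step drawn here, read from left to right, is a 1,3-dipolar cycloaddition of an azide to an alkene.

Let us go through the left side atom by atom. One partner is `C[N:3]=[N+:1]=[N-:7]`, a chain of three nitrogens in the sequence N3, N1, N7. A methyl group is attached to N3, N1 carries the formal positive charge and N7 the formal negative charge. The other partner is `[CH2:2]=[C:9](C)S(C)(=O)=O`. Its carbon-carbon double bond joins C9 to C2. C2 is a methylene end, and C9 bears a methyl group and a methylsulfonyl group, attached through sulfur.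

Now the right side. N3 is joined to C9 and N7 is joined to C2, so a ring closes through C9, N3, N1, N7 and C2, five atoms in all. Two bonds form, N3-C9 and N7-C2. C9-C2 drops to a single bond, and so does N3-N1. N1 and N7 are drawn with a double bond on both sides of the arrow. The formal charges are gone on the right, and C9 now carries four different groups: the methyl group, the methylsulfonyl group, N3 and C2.

Those are the structures; the rest has to come from the path. For the energies, here the level is B3LYP-D3(BJ)/def2-SVP in the gas phase, energies are told in electronic energy and a barrier is measured from the complex of the two partners, save where something else is named. For the bonds, charges are IAO charges and bond orders are Wiberg bond orders in the IAO basis. The path has a single stage.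

Where along the stretch in which the bonds change does the transition state lie? 46% of the stretch of the path in which the bonds change lies before the transition state. We stop at that place and look at N3-C9 and N7-C2. 46% of the way along the stretch of the path in which the bonds change, the electronic energy at B3LYP-D3(BJ)/def2-SVP in the gas phase lies 18.4 kcal/mol above the complex of the two partners; N3-C9 measures 2.14 Å (bond order 0.34), N7-C2 measures 2.02 Å (0.44).

How high is the barrier? The calculation gives an 18.4 kcal/mol barrier at B3LYP-D3(BJ)/def2-SVP in the gas phase, in electronic energy, above the complex of the two partners. Beside it stands a 22.2 kcal/mol barrier at ωB97M-V/def2-TZVP//B3LYP-D3(BJ)/def2-SVP in the gas phase, in electronic energy, above the complex of the two partners.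

How far have the bond changes come at the transition state? Judged by how far the bond changes have come at the transition state, 38% on average (under 40% early, over 60% late), the transition state is early; the per cent of the stretch says where it lies on the way, which is another measure.

Now we go on along the path and look at the two new bonds, N3-C9 and N7-C2, once more. 74% of the way along the stretch of the path in which the bonds change, the electronic energy at B3LYP-D3(BJ)/def2-SVP in the gas phase lies 7.8 kcal/mol above the complex of the two partners; N3-C9 measures 1.89 Å (bond order 0.66), N7-C2 measures 1.68 Å (0.82). At 74% of that stretch the path is not yet at its end: the energy there lies 27.2 kcal/mol above the minimum at the product end of the path. The step as a whole has a -19.4 kcal/mol reaction energy at B3LYP-D3(BJ)/def2-SVP in the gas phase, in electronic energy, between the minima at the two ends of the path.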